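What does trading a methoxymethyl group for an oxazol-2-yl group do to the barrier of this ring closure, when the group sits off the reacting atoms?

Start from the oxazol-2-yl member as drawn: `C1CC12[CH:4]=[CH:6][CH:7]=[CH:3]2.c1coc(C[CH:9]=[O:2])n1>>c1coc(C[C@@H:9]2[C@@H:4]3C4(CC4)[C@@H:3]([CH:7]=[CH:6]3)[O:2]2)n1`. The diene is `C1CC12[CH:4]=[CH:6][CH:7]=[CH:3]2`, a five-membered ring whose saturated carbon, bonded to both C3 and C4, is also part of a three-membered ring. Both members share this diene. The aldehydes are `[O:2]=[CH:9]Cc1ncco1` and `COCC[CH:9]=[O:2]`, with C9 as the carbonyl carbon and O2 as its oxygen in each. Two bonds form, C4-C9 and C3-O2, and the products are `[CH:6]1=[CH:7][C@H:3]2[O:2][C@H:9](Cc3ncco3)[C@@H:4]1C21CC1` and `COCC[C@@H:9]1[O:2][C@H:3]2[CH:7]=[CH:6][C@@H:4]1C21CC1`. Reading the drawings, C9-O2 drops to a single bond, C4-C6 drops to a single bond, C7-C3 drops to a single bond and C6-C7 rises to a double bond.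

Now the change itself. In each aldehyde a methylene carbon is bonded to C9, and the varied group hangs on that methylene. One group is an open chain with an ether oxygen, the other a five-membered ring with one oxygen and one nitrogen, attached through the carbon between them. The methylene gains and loses nothing as drawn, and neither group does. The change therefore stands one atom beyond a neighbour of the reacting atoms.

Open questions: how high is the barrier with each group? Does anything differ at C4-C9, the new bond nearest the group, or at C3-O2, the new bond at the oxygen end? Where does each step end?

What follows is electronic energy at ωB97M-V/def2-TZVP on geometries from B3LYP-D3(BJ)/def2-SVP in the gas phase, with each barrier counted from the separated molecules, wherever nothing else is named. Across the pair, from the methoxymethyl member to the oxazol-2-yl member the barrier in electronic energy above the separated molecules at ωB97M-V/def2-TZVP//B3LYP-D3(BJ)/def2-SVP in the gas phase goes down by 5.5 kcal/mol, from 26.3 kcal/mol to 20.8 kcal/mol.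

Now the saddle points, one member at a time. The oxazol-2-yl transition state is exo, its reacting atoms forming a ring of six atoms. The methoxymethyl transition state is exo, and its reacting atoms form a ring of six atoms too.

Which new bond has come further in each? For this, by bond order is meant the Wiberg bond order in the IAO basis, at B3LYP-D3(BJ)/def2-SVP. In the oxazol-2-yl case, C4-C9 is further along than C3-O2 at the transition state of the oxazol-2-yl member. For the other group, C4-C9 is further along than C3-O2 at the transition state of the methoxymethyl member. Setting the two bonds of both members side by side, the two members are about the same in the C4-C9 distance, the C3-O2 distance, the share of its change in bond order that C4-C9 has made and the share of its change in bond order that C3-O2 has made, all at the transition state. Along the path, the transition state is central in both members.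

Then the far end of the step, the two products against their separated molecules: the reaction energy in electronic energy between the separate, relaxed molecules of the two sides at ωB97M-V/def2-TZVP//B3LYP-D3(BJ)/def2-SVP in the gas phase for the methoxymethyl member, -7.5 kcal/mol, is higher than that for the oxazol-2-yl member, -10.3 kcal/mol.

Another pair of barriers goes beside the first pair in these notes: the barrier in electronic energy above the separated molecules at B3LYP-D3(BJ)/def2-SVP in the gas phase for the oxazol-2-yl member, 17.0 kcal/mol, is lower than that for the methoxymethyl member, 23.2 kcal/mol.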